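Which way round does this nitrile oxide add to tert-butylacetylene, and how high is the barrier each way?

Start with the drawing, `C=C[C:3]#[N+:5][O-:9].CC(C)(C)[C:8]#[CH:6]>>C=C[c:3]1[n:5][o:9][cH:6][c:8]1C(C)(C)C`. In `C=C[C:3]#[N+:5][O-:9]` a vinyl group sits on C3, and C3 is triple-bonded to N5, which carries O9. In `CC(C)(C)[C:8]#[CH:6]` a tert-butyl group sits on C8, while C6 at the other end of the triple bond bears a hydrogen. Each molecule has two ends that can react, so they can meet in two ways.

Each way makes two new bonds and closes a ring of five atoms. On the path called substituted carbon at carbon, C3-C8 and O9-C6 form, and the product is `C=C[c:3]1[n:5][o:9][cH:6][c:8]1C(C)(C)C`, with the tert-butyl group on C8 right beside C3 and its vinyl group. On the path called substituted carbon at oxygen, C3-C6 and O9-C8 form, and the product is `C=C[c:3]1[cH:6][c:8](C(C)(C)C)[o:9][n:5]1`, with the tert-butyl group on C8 beside O9.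

Which pairing should be the better one, looking at the structures alone? The forecaster reasoned that C3 would be the end of the dipole with the large coefficient. It reasoned that the reactive orbital of the alkyne would have its larger coefficient on C6. The forecaster argued that matching these coefficients would put C3 onto C6 and O9 onto C8. It expected the tert-butyl group to press against the vinyl group on the other path as C3-C8 formed. The forecaster thought that O9 next to the tert-butyl group would give much less of this pressure. The forecaster judged that the two arguments would reinforce each other and that the paths would be clearly separated. The forecaster expected that the substituted carbon at oxygen path would have the lower barrier.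

Now the energies. Unless something else is named, barriers are counted from the separated molecules and given in electronic energy, in the gas phase, at ωB97M-V/def2-TZVP//B3LYP-D3(BJ)/def2-SVP. As to the ordering of the two paths, the blind forecast that the substituted carbon at oxygen path would have the lower barrier holds: the barrier in electronic energy above the separated molecules at ωB97M-V/def2-TZVP//B3LYP-D3(BJ)/def2-SVP in the gas phase on the substituted carbon at oxygen path, 14.0 kcal/mol, is lower than that on the substituted carbon at carbon path, 19.5 kcal/mol. The blind forecast of 4.0 kcal/mol for the gap by which the substituted carbon at oxygen path would lie below the other, both barriers taken in electronic energy above the separated molecules at ωB97M-V/def2-TZVP//B3LYP-D3(BJ)/def2-SVP in the gas phase, came out 1.5 kcal/mol too small, which counts as a hit.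

Next, follow each path to its transition state, where the reacting atoms form a ring of five atoms. The bond orders are of Wiberg's kind, in the IAO basis, at B3LYP-D3(BJ)/def2-SVP. Take the pairing of C3 with C8 and look at the saddle point. The optimised structure has 2.33 Å for C3-C8 and 2.22 Å for O9-C6 at the transition state of the substituted carbon at carbon path. C3-C8 stands at 22% of its change in bond order, and O9-C6 stands at 20% of its change in bond order. At the transition state of the substituted carbon at carbon path, C3-C8 and O9-C6 are about equally far along.

Now turn to the pairing of C3 with C6. Its saddle point has 2.20 Å for C3-C6 and 2.50 Å for O9-C8 at the transition state of the substituted carbon at oxygen path. C3-C6 stands at 22% of its change in bond order, and O9-C8 stands at 14% of its change in bond order. Placing the two saddle points on their paths, the transition state is early in both paths.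

With both structures in view, the two barriers can be set side by side. The substituted carbon at oxygen path is favoured over the substituted carbon at carbon path, of the paths computed, and the barrier in electronic energy above the separated molecules at ωB97M-V/def2-TZVP//B3LYP-D3(BJ)/def2-SVP in the gas phase of the substituted carbon at oxygen path lies 5.5 kcal/mol below that of the substituted carbon at carbon path.

What about the two products? The reaction energy in electronic energy between the separate, relaxed molecules of the two sides at ωB97M-V/def2-TZVP//B3LYP-D3(BJ)/def2-SVP in the gas phase on the substituted carbon at carbon path, -80.3 kcal/mol, is higher than that on the substituted carbon at oxygen path, -86.5 kcal/mol.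

How far does the gap hang on the method? The barrier in electronic energy above the separated molecules at B3LYP-D3(BJ)/def2-SVP in the gas phase on the substituted carbon at oxygen path, 9.0 kcal/mol, is lower than that on the substituted carbon at carbon path, 15.1 kcal/mol.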